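The bonds to be made and broken, named by their atom labels, can be read from the drawn reaction: `C[N:4]([N:7]=[C:6]=O)[C:1](=O)O>>C[N:4]1[C:6](=O)[N:7]1[C:1](=O)O`. In this step, as in every member of its class, two carbon-nitrogen bonds form, a carbon-nitrogen bond breaks and a carbon-nitrogen double bond becomes a single bond; the members are steps that start from one molecule, all from a public data set and recomputed here. Membership goes by the changing bonds and by which of them share an atom, not by what else the molecule bears; the largest member has 10 non-hydrogen atoms.

On the drawing, N4-C6 and C1-N7 are the two bonds to make and N4-C1 is the one to break, while N7-C6 drops to a single bond. The starting molecule is a small carbamic acid with an isocyanate group on its nitrogen. N4 is that nitrogen: it bears a methyl group, the acid carbon C1 and N7, which makes the two nitrogens direct neighbours. N7 is the isocyanate nitrogen, doubly bonded to C6, and C6 carries a doubly bonded oxygen. C1 carries a carbonyl oxygen and a hydroxyl group. At the saddle point the reacting atoms form a ring of four atoms.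

The product is a diaziridinone, a three-membered ring of N4, C6 and N7 with C6 as its carbonyl carbon. N4 now bears the methyl group and two ring bonds, and N7 bears the acid group through C1.

B3LYP-D3(BJ)/def2-SVP, gas phase, for energies, geometries and harmonic frequencies alike; in this class one molecule passes through the saddle point, and both barriers count from the minimum at the reactant end of the path. The energy that vibrations keep at absolute zero, the zero-point energy, differs between starting point and saddle point: that difference is added to the electronic barrier. A correction of -2.1 kcal/mol leads from this step's barrier of 69.7 kcal/mol in electronic energy to 67.6 kcal/mol with zero-point energy. Four in five of 97 counted steps of the class show a correction from -3.4 kcal/mol to -1.0 kcal/mol, median -1.9 kcal/mol; this step's correction lies inside that range. To estimate a further step of this class, take 1.9 kcal/mol off its electronic barrier and expect to be within 1.5 kcal/mol, as for at least four in five counted steps. 69.7 kcal/mol less 1.9 kcal/mol leaves 67.8 kcal/mol; computed: 67.6 kcal/mol; the gap, 0.2 kcal/mol, lies inside the margin.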